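Start with what sits around the reacting atoms in `C[C:7](C)=[N+:1]([C:8]#N)[CH2-:4]>>C[C:7](C)=[N:1][CH2:4][C:8]#N`: N1 carries three things, a methylene end C4, a cyano group attached through its carbon C8, and a double bond to C7, which holds two methyl groups.

In this step a carbon-carbon bond forms and a carbon-nitrogen bond breaks; the steps of its class, steps that start from one molecule, taken from a public data set and computed anew, all share this pattern of bonds between the same elements. In the steps of one class the same bonds change and the same ones share an atom; the members have at most 10 non-hydrogen atoms.

The reactant is one open chain of seven non-hydrogen atoms, with no ring anywhere in the drawing. It carries two formal charges on neighbouring atoms: plus on N1, minus on C4. C4 has two hydrogens and its link to N1, and nothing else. C8 is bonded to N1 on one side and to the cyano nitrogen on the other. C4 and C8 are both attached to N1, so the two carbons that must become bonded stand one atom apart in the drawing, with N1 between them. The cyano group changes its attachment from nitrogen to carbon: C4-C8 forms and N1-C8 breaks. What is new in the product is the C4-C8 bond. C4 now bears N1, the cyano carbon and its two hydrogens. N1 bears two groups, C4 and C7, and no formal charge, and C4 bears no formal charge either.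

B3LYP-D3(BJ)/def2-SVP for energies, geometries and harmonic frequencies alike, an ideal gas at 298.15 K and 1 atm; in this class one molecule passes through the saddle point, and barriers count from the minimum at the reactant end of the path. From electronic to Gibbs free energy a barrier adds three changes: zero-point energy, thermal enthalpy, and entropy times minus the temperature. This step has an electronic barrier of 24.6 kcal/mol; in free energy it stands at 24.7 kcal/mol: a correction of +0.1 kcal/mol. A lone molecule gives up neither its translation nor much of its rotation on the way up, so the entropy term stays small: +1.2 kcal/mol. The class is counted over 135 steps: their median correction is -1.6 kcal/mol, and four in five of them fall between -3.1 kcal/mol and -0.2 kcal/mol; the step told here lies over that range. Taking 1.6 kcal/mol off the electronic barrier of each of these steps gave the one in free energy to within 1.5 kcal/mol in at least four cases in five: the margin to keep. Tried on this step: 24.6 kcal/mol with 1.6 kcal/mol taken off comes to 23.0 kcal/mol; the calculation gives 24.7 kcal/mol: 1.7 kcal/mol off, outside the margin.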